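What does swapping the methyl group on the triple bond for a trifluoromethyl group do to this ring closure?

Begin with the drawings. The trifluoromethyl member is `COC(=O)[N-:7][N+:8](C)=[CH2:3].FC(F)(F)[C:6]#[CH:5]>>COC(=O)[N:7]1[N:8](C)[CH2:3][CH:5]=[C:6]1C(F)(F)F`, and the methyl member is `COC(=O)[N-:7][N+:8](C)=[CH2:3].C[C:6]#[CH:5]>>COC(=O)[N:7]1[N:8](C)[CH2:3][CH:5]=[C:6]1C`. The first partner is the same in both: it has a methoxycarbonyl group on N7, a methyl group on N8 and a methylene end at C3, with a formal negative charge on N7 and a formal positive charge on N8. C3 and N7 are both bonded to N8, so these three atoms form a chain with two free ends. The second partner has a hydrogen on C5 and the varied group on C6, and nothing else differs between the two reactions.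

Two bonds form, C3-C5 and N7-C6, and the product is a five-membered ring. C3-N8 drops to a single bond, and C5-C6 is drawn triple on the left and double on the right. The varied group therefore stands directly on an atom that gains a bond, C6, and its neighbour C5 gains a bond too.

That leaves several open questions. What does the swap do to the barrier? How far has each new bond come at the transition state? What charge sits on the two carbons of the triple bond at that point?

Take the barrier. Energies are given in electronic energy at ωB97M-V/def2-TZVP//B3LYP-D3(BJ)/def2-SVP in the gas phase and a barrier is counted from the separated molecules, unless something else is named. In the calculation, from the methyl member to the trifluoromethyl member the barrier in electronic energy above the separated molecules at ωB97M-V/def2-TZVP//B3LYP-D3(BJ)/def2-SVP in the gas phase goes down by 2.5 kcal/mol, from 7.0 kcal/mol to 4.5 kcal/mol.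

Now look at the transition state of each member. The bond orders are of Wiberg's kind, in the IAO basis and the charges are IAO charges, at B3LYP-D3(BJ)/def2-SVP. The transition state is early in both members. The group stands on C6. The next bond to ask about is therefore N7-C6, and the atom to watch with it is C3, at the other end of the chain. The two members are about the same in the share of its change in bond order that N7-C6 has made and the charge on C3, all at the transition state. Then comes C3-C5, the bond on the neighbouring atom. How far has it come? Side by side, the share of its change in bond order that C3-C5 has made at the transition state of the trifluoromethyl member, 26%, is smaller than that at the transition state of the methyl member, 32%.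

Where does the step end? The reaction energy in electronic energy between the separate, relaxed molecules of the two sides at ωB97M-V/def2-TZVP//B3LYP-D3(BJ)/def2-SVP in the gas phase for the trifluoromethyl member, -68.8 kcal/mol, is lower than that for the methyl member, -66.3 kcal/mol. The barrier also has a second reading, from the method behind the geometries: the barrier in electronic energy above the separated molecules at B3LYP-D3(BJ)/def2-SVP in the gas phase for the methyl member, 1.9 kcal/mol, is higher than that for the trifluoromethyl member, -0.8 kcal/mol.

Return to the transition state and to the two carbons of the triple bond. Begin with the atom that carries the group: the charge on C6 at the transition state of the methyl member, 0.04 e, is more positive than that at the transition state of the trifluoromethyl member, -0.07 e. Its neighbour provides the other pair: the charge on C5 at the transition state of the methyl member, -0.28 e, is more negative than that at the transition state of the trifluoromethyl member, -0.21 e.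

Does the barrier go with the charge on C5 in this pair?

In this pair the lower barrier in electronic energy above the separated molecules at ωB97M-V/def2-TZVP//B3LYP-D3(BJ)/def2-SVP in the gas phase goes with the less negative charge on C5 at the transition state.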